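Look with me at the two molecules as they are drawn. In `[CH2:7]=[N+:9]=[N-:3]` the methylene carbon C7 is joined to the central nitrogen N9, which carries a formal positive charge, and the end nitrogen N3 carries the formal negative charge. In `CS[CH:5]=[CH2:2]` the carbon C5 bears the methylthio group, while C2 is a plain methylene end.

What has to happen to reach `CS[C@H:5]1[N:3]=[N:9][CH2:7][CH2:2]1`? Two bonds form: C7-C2 forms, and N3-C5 forms. So the sulfur-bearing carbon ends up next to nitrogen, and the two methylene carbons become neighbours. C2-C5 drops to a single bond, and C7-N9 drops to a single bond as well. The product as drawn holds a ring of five atoms with the methylthio group on it. And at the saddle point? There the reacting atoms form a ring of five atoms.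

Now the open questions. How high is the barrier? How far does the answer differ when the same structures are handed to another level?

Before any number, the convention: energies are given in electronic energy at B3LYP-D3(BJ)/def2-SVP in the gas phase, unless something else is named, and a barrier is counted from the separated molecules. All structures were optimised at that level, and every other level is a single point on them. At the geometry's own level you meet a barrier in electronic energy above the separated molecules at B3LYP-D3(BJ)/def2-SVP in the gas phase that comes to 11.6 kcal/mol. Across the step the computation returns a -34.2 kcal/mol reaction energy in electronic energy between the separate, relaxed molecules of the two sides at B3LYP-D3(BJ)/def2-SVP in the gas phase.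

Take the other levels by name, one after another. What about the next hybrid with a dispersion term? The single points yield a barrier in electronic energy above the separated molecules at PBE0-D3(BJ)/def2-TZVP//B3LYP-D3(BJ)/def2-SVP in the gas phase that comes to 12.3 kcal/mol. Against the starting level, going from B3LYP-D3(BJ)/def2-SVP to PBE0-D3(BJ)/def2-TZVP//B3LYP-D3(BJ)/def2-SVP, in electronic energy in the gas phase, moves the barrier, counted from the separated molecules, by 0.7 kcal/mol, which counts as about the same.

Next in line you find a barrier in electronic energy above the separated molecules at M06-2X/def2-TZVP//B3LYP-D3(BJ)/def2-SVP in the gas phase that comes to 16.5 kcal/mol. Here, going from B3LYP-D3(BJ)/def2-SVP to M06-2X/def2-TZVP//B3LYP-D3(BJ)/def2-SVP, in electronic energy in the gas phase, raises the barrier, counted from the separated molecules, by 4.9 kcal/mol.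

Then one family in two basis sets. With the first basis set, going from B3LYP-D3(BJ)/def2-SVP to ωB97X-D/def2-SVP//B3LYP-D3(BJ)/def2-SVP, in electronic energy in the gas phase, raises the barrier, counted from the separated molecules, by 3.4 kcal/mol. With the second, going from B3LYP-D3(BJ)/def2-SVP to ωB97X-D/def2-TZVP//B3LYP-D3(BJ)/def2-SVP, in electronic energy in the gas phase, raises the barrier, counted from the separated molecules, by 5.7 kcal/mol.

One level remains, and it brings a barrier in electronic energy above the separated molecules at ωB97M-V/def2-TZVP//B3LYP-D3(BJ)/def2-SVP in the gas phase that comes to 15.6 kcal/mol.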